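`C[C:1]1(C)[N:5]=[N:3][C:4](COC(F)(F)F)(COC(F)(F)F)[S:6]1`

Two methyl groups sit on C1 and two trifluoromethoxymethyl groups sit on C4, and these two carbons are the ring atoms that link S6 on one side to the nitrogen-nitrogen double bond N5-N3 on the other. The step as drawn is `C[C:1]1(C)[N:5]=[N:3][C:4](COC(F)(F)F)(COC(F)(F)F)[S:6]1>>C[C:1](C)=[S+:6][C-:4](COC(F)(F)F)COC(F)(F)F.[N:5]#[N:3]`. As drawn, from left to right, this step is a loss of dinitrogen from a 2,5-dihydro-1,3,4-thiadiazole to a reactive thiocarbonyl ylide, which goes on to a thiirane in the Barton-Kellogg olefination. Two bonds break, C1-N5 and N3-C4, while C1-S6 rises to a double bond and N5-N3 becomes the triple bond of dinitrogen. In the product as drawn, S6 carries a formal positive charge and C4 a formal negative charge.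

The forecaster reasoned that the methyl groups on C1 would donate electron density toward the developing carbon-sulfur double bond. It reasoned that the trifluoromethoxymethyl groups on C4 would stabilise the negative charge developing there. The forecaster concluded that a polarised transition state should be stabilised from both ends. The forecaster judged that breaking two sigma bonds in one step would still demand energy. The forecaster expected the formation of dinitrogen to be strongly favourable, but it reasoned that the ylide would be a high-energy product. On balance, the step was expected to release energy.

For the numbers that follow, the level is ωB97M-V/def2-TZVP//B3LYP-D3(BJ)/def2-SVP in the gas phase and the energies are given in electronic energy, unless something else is named; a barrier is counted from the minimum at the reactant end of the path. The calculation finds a 32.5 kcal/mol barrier in electronic energy above the minimum at the reactant end of the path at ωB97M-V/def2-TZVP//B3LYP-D3(BJ)/def2-SVP in the gas phase. On the height of the saddle point, the blind forecast of 26.0 kcal/mol for the barrier in electronic energy above the minimum at the reactant end of the path at ωB97M-V/def2-TZVP//B3LYP-D3(BJ)/def2-SVP in the gas phase came out 6.5 kcal/mol too low.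

Counting zero-point motion gives a 30.0 kcal/mol barrier in electronic energy with zero-point energy above the minimum at the reactant end of the path at ωB97M-V/def2-TZVP//B3LYP-D3(BJ)/def2-SVP in the gas phase. Enthalpy comes next, with a 30.4 kcal/mol barrier in enthalpy above the minimum at the reactant end of the path at ωB97M-V/def2-TZVP//B3LYP-D3(BJ)/def2-SVP in the gas phase. The harmonic treatment of free energy yields a 30.6 kcal/mol barrier in free energy (harmonic, 1 atm) above the minimum at the reactant end of the path at ωB97M-V/def2-TZVP//B3LYP-D3(BJ)/def2-SVP in the gas phase. The standard state of a free energy for a dissolved species is the reference concentration at which each species is counted, where a gas is counted at a reference pressure. The switch to that reference yields a 30.6 kcal/mol barrier in free energy (harmonic, 1 M) above the minimum at the reactant end of the path at ωB97M-V/def2-TZVP//B3LYP-D3(BJ)/def2-SVP in the gas phase. Treating the low modes after Grimme brings a 30.1 kcal/mol barrier in free energy (low modes after Grimme, 1 atm) above the minimum at the reactant end of the path at ωB97M-V/def2-TZVP//B3LYP-D3(BJ)/def2-SVP in the gas phase. With the concentration reference, the same treatment brings a 30.1 kcal/mol barrier in free energy (low modes after Grimme, 1 M) above the minimum at the reactant end of the path at ωB97M-V/def2-TZVP//B3LYP-D3(BJ)/def2-SVP in the gas phase. A parallel reading is available at the level of the geometries. For the zero-point correction, going from electronic energy to electronic energy with zero-point energy at B3LYP-D3(BJ)/def2-SVP in the gas phase lowers the barrier, counted from the minimum at the reactant end of the path, by 2.5 kcal/mol. For enthalpy, going from electronic energy to enthalpy at B3LYP-D3(BJ)/def2-SVP in the gas phase lowers the barrier, counted from the minimum at the reactant end of the path, by 2.1 kcal/mol.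

The level of theory comes next. Keeping the structures of the saddle point and of the minima on both sides as B3LYP-D3(BJ)/def2-SVP gave them, the barrier in electronic energy above the minimum at the reactant end of the path in the gas phase is 27.9 kcal/mol at B3LYP-D3(BJ)/def2-SVP, 24.1 kcal/mol at B3LYP-D3(BJ)/def2-TZVP, 32.0 kcal/mol at M06-2X/6-311+G(d,p), 34.0 kcal/mol at M06-2X/6-31G(d) and 32.5 kcal/mol at ωB97M-V/def2-TZVP. Set against the level of the geometries, going from B3LYP-D3(BJ)/def2-SVP to B3LYP-D3(BJ)/def2-TZVP//B3LYP-D3(BJ)/def2-SVP, in electronic energy in the gas phase, lowers the barrier, counted from the minimum at the reactant end of the path, by 3.8 kcal/mol. A further comparison is that going from B3LYP-D3(BJ)/def2-SVP to M06-2X/6-311+G(d,p)//B3LYP-D3(BJ)/def2-SVP, in electronic energy in the gas phase, raises the barrier, counted from the minimum at the reactant end of the path, by 4.1 kcal/mol. The remaining comparison is that going from B3LYP-D3(BJ)/def2-SVP to M06-2X/6-31G(d)//B3LYP-D3(BJ)/def2-SVP, in electronic energy in the gas phase, raises the barrier, counted from the minimum at the reactant end of the path, by 6.1 kcal/mol.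

The path ends at the ylide and dinitrogen. The calculation reports a reaction energy in electronic energy between the minima at the two ends of the path at ωB97M-V/def2-TZVP//B3LYP-D3(BJ)/def2-SVP in the gas phase that comes to 3.8 kcal/mol. The geometry's level gives a reaction energy in electronic energy between the minima at the two ends of the path at B3LYP-D3(BJ)/def2-SVP in the gas phase that comes to 5.6 kcal/mol. The blind forecast of -21.0 kcal/mol for the reaction energy in electronic energy between the minima at the two ends of the path at ωB97M-V/def2-TZVP//B3LYP-D3(BJ)/def2-SVP in the gas phase came out 24.8 kcal/mol too low.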